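Question: which bonds have to be made and broken in `CC(C)(C)S(=O)(=O)[N:3]=[S@@:8](C)[CH2:7][CH3:6]>>[CH2:6]=[CH2:7].CC(C)(C)S(=O)(=O)[NH:3][S:8]C`, what stands on each side, and what reaction energy does the step have?

As drawn, from left to right, this step is a syn elimination of a sulfilimine over five centres, the nitrogen taking the beta hydrogen, giving an alkene and a sulfenamide.

H6-N3 has to be made, and H6-C6 and C7-S8 have to be broken. C6-C7 rises to a double bond, as the drawn product side shows. The left side is one molecule, the sulfilimine `[CH3:6][CH2:7][S@:8](C)=[N:3]S(=O)(=O)C(C)(C)C`. Its ethyl group is bonded to S8 through C7, and C6 is the terminal carbon of that group, a methyl end with three hydrogens, one of which is H6. N3 is the nitrogen drawn double to S8, and it bears a tert-butylsulfonyl group. The sulfur of that group is a second sulfur in the molecule, distinct from S8. S8 is drawn with a defined configuration on this side. The right side is two molecules. One is ethene, `[CH2:6]=[CH2:7]`, which consists of C6 and C7 with their remaining hydrogens, each carbon now a methylene end, and C6 holds two hydrogens where it held three. The other is the sulfenamide `C[S:8][NH:3]S(=O)(=O)C(C)(C)C`. In it N3 holds the former H6, and the link between nitrogen and S8, drawn double on the left, is drawn single. S8 is drawn with two bonds, and its configuration mark is gone.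

Both reaction energies are taken between the separate, relaxed molecules of the two sides, the reactant side's energy being taken off the product side's; the class is one in which one molecule becomes two; the level is B3LYP-D3(BJ)/def2-SVP in the gas phase, for geometries and harmonic frequencies too. For this step the calculation gives a reaction energy of 3.1 kcal/mol in electronic energy and of 0.2 kcal/mol with zero-point energy: its correction is -2.9 kcal/mol. Zero-point energy is what vibrations hold even at absolute zero; one molecule ends as two, so some vibrations have turned into free motion, and the product side holds less zero-point energy. Over all 8,144 computed steps in which one molecule becomes two, whatever their class, none larger than 24 non-hydrogen atoms, -3.8 kcal/mol is the median correction, and from -5.0 kcal/mol to -2.4 kcal/mol lie four in five; without a class to go by, the estimate is the electronic reaction energy less 3.8 kcal/mol, give or take 1.4 kcal/mol. In this class by itself 39 steps are counted: a median correction of -2.9 kcal/mol, with four in five from -3.1 kcal/mol to -2.3 kcal/mol; this step's own correction lies inside that range. On a further step of the class the estimate of the reaction energy with zero-point energy is its electronic reaction energy less 2.9 kcal/mol, give or take 0.6 kcal/mol (how far that range reaches from its median); the two margins come from how far the corrections scatter; the error of the level itself is in neither. The coarser rule, worked on this step, gives -0.7 kcal/mol where the calculation has 0.2 kcal/mol: 0.9 kcal/mol apart, inside the coarser rule's margin of 1.4 kcal/mol. With the class's median, 3.1 kcal/mol less 2.9 kcal/mol, the estimate for this step, 0.2 kcal/mol, meets the computed value to the tenth; here the class's rule comes nearer.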